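Student: Which bonds change in this step, and what margin do I keep on the barrier of a further step of its kind?

Tutor: Begin with the groups on the reacting atoms, as drawn in `CN[CH:3](C[CH:2]=[O:7])[OH:6]>>CN[C:3](C[CH2:2][OH:7])=[O:6]`: C3 bears a hydroxyl group, a hydrogen, a methylamino group and a methylene carbon, and C2, one methylene along the chain, is an aldehyde carbon with its oxygen O7. The steps classed with this one are steps that start from one molecule, taken from two public data sets and computed anew; they share one pattern of bonds with it: a carbon-hydrogen bond forms, a hydrogen-oxygen bond forms, a carbon-hydrogen bond breaks, a hydrogen-oxygen bond breaks, a carbon-oxygen single bond becomes a double bond and a carbon-oxygen double bond becomes a single bond. The sorting looks at the changing bonds and at which of them share an atom, at nothing beyond in the molecule; the members hold up to 10 non-hydrogen atoms.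

The reactant is one open chain, a hemiaminal at one end and an aldehyde at the other, and both ends of that chain take part. Two hydrogens change their partners. The hydrogen H3 leaves carbon for carbon: C3-H3 breaks and C2-H3 forms. The hydroxyl hydrogen H6 leaves oxygen for oxygen: O6-H6 breaks and O7-H6 forms. Between these two transfers the carbon-oxygen bonds change their order: C3-O6 rises to a double bond, and C2-O7 drops to a single bond. At the saddle point the reacting atoms form a ring of six atoms: C3, H3, C2, O7, H6 and O6. The product is again one open chain, now with an amide at C3 and a primary alcohol at C2.

In this class one molecule passes through the saddle point; its barriers here are measured from the minimum at the reactant end of the path, at B3LYP-D3(BJ)/def2-SVP, on that level's own geometries and harmonic frequencies, the gas ideal at 1 atm, 298.15 K. From electronic to Gibbs free energy a barrier adds three changes: zero-point energy, thermal enthalpy, and entropy times minus the temperature. In electronic energy the barrier is 41.2 kcal/mol, in free energy 39.0 kcal/mol: this step's correction comes to -2.2 kcal/mol. In the 76 steps counted for this class the median correction is -3.2 kcal/mol, four in five from -4.3 kcal/mol to -2.5 kcal/mol; this step's correction lies over that range. To estimate a further step of this class, take 3.2 kcal/mol off its electronic barrier and expect to be within 1.1 kcal/mol, as for at least four in five counted steps. For this step the median correction gives 38.0 kcal/mol, the computed barrier 39.0 kcal/mol: a gap of 1.0 kcal/mol, inside the margin; the margin is the longer of that range's two sides from the median, so a step beyond the end nearer the median can still lie inside it.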